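Look at the drawing with me and start with what sits on and next to the reacting atoms: `CN(C)C(=O)[C@@H]1C[C@@H:7]2[CH:9]=[CH:6][C@H:1]1[C:5](=O)[O:2]2>>O=[C:5]=[O:2].CN(C)C(=O)[C@@H]1C[CH:7]=[CH:9][CH:6]=[CH:1]1`. As drawn, from left to right, this step is a retro-Diels-Alder loss of carbon dioxide from the bicyclic adduct of a 2-pyrone and an alkene. What do you find at C1 and C7 in the reactant? Each of these two bridgehead carbons carries one hydrogen, and three bridges of two atoms join them. One bridge holds the double bond between C6 and C9, with C6 on C1 and C9 on C7. The second holds the carbonyl carbon C5, bonded to C1, and the oxygen O2, bonded to C7. The third has a methylene carbon on C7 and, on C1, a ring carbon that bears the dimethylamide group. Which bonds break? C1-C5 breaks and C7-O2 breaks, and O2-C5 rises to a double bond as C5 and O2 leave in `O=C=O`. What becomes of the carbons that stay? C1-C6 rises to a double bond, C9-C7 rises to a double bond, and C6-C9 drops to a single bond. The other product, `CN(C)C(=O)[C@H]1C=CC=CC1`, is a cyclohexadiene, a six-membered carbon ring. Every barrier is taken from the reactant at its lowest located minimum; barriers are told in electronic energy, at B3LYP-D3(BJ)/def2-SVP; no structure was relaxed in a solvent model: each such model acts on the gas-phase geometries as they are. For this step the calculation gives a barrier of 30.1 kcal/mol in the gas phase and of 28.4 kcal/mol in a conductor-like polarizable continuum model of acetonitrile; that makes a shift of -1.7 kcal/mol. Looking at all 400 counted steps of this class, the median shift of the barrier is -1.8 kcal/mol; eight of ten lie between -2.4 kcal/mol and -0.8 kcal/mol; this step, itself counted, lies within that span. When a further step of the class is taken up, take 1.8 kcal/mol off the value in the gas phase, and the result estimates that step's barrier in the conductor-like model of acetonitrile; that estimate has a margin of 1.0 kcal/mol, the farthest that the span runs from its median; the margin takes up the spread of the shift: how near a continuum model comes to a real solvent is another matter; at 1.0 kcal/mol the margin is over half of the median's 1.8 kcal/mol: the rule says which way the barrier shifts rather than how far. Taking this step as the case, 30.1 kcal/mol less 1.8 kcal/mol is 28.3 kcal/mol, and the calculation in the conductor-like model of acetonitrile has 28.4 kcal/mol, so that 0.1 kcal/mol lies between the two, inside the margin; the barrier in the gas phase, left as it is, lies 1.7 kcal/mol from the value computed in the conductor-like model of acetonitrile.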